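On seeing `[CH2:9]=[O+:2][O-:7].COC[C:5](C)=[CH2:4]>>COC[C@@:5]1(C)[CH2:9][O:2][O:7][CH2:4]1`, the forecaster thought of a highly reactive dipole meeting an alkene. As drawn, from left to right, this step is a 1,3-dipolar cycloaddition of a carbonyl oxide to an alkene. Partner A is `[CH2:9]=[O+:2][O-:7]`, which bears O2, O7 and C9, and partner B is `[CH2:4]=[C:5](C)COC`, which bears C4 and C5.

C5 carries a methyl group and a methoxymethyl group, and C4 is a bare methylene end. The drawing asks for two new bonds: C9-C5 forms and O7-C4 forms. The product as drawn holds a five-membered ring with two neighbouring oxygens.

The forecaster reasoned that such a dipole would have a small gap between its frontier orbitals and would react readily. It reasoned that the two groups on C5 would push up the occupied orbital of the alkene and help the attack of an electrophilic dipole. Those same groups should also get in the way of C9 on its approach. The forecaster expected a low barrier from these two opposing pulls. The forecaster reasoned that the bond at the substituted carbon would trail the other one, and that the oxygen-to-carbon bond would be the shorter of the two. The forecaster concluded that a strongly exothermic step with a low barrier would reach its transition state early, with both forming bonds still long.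

Now to the saddle point itself, which carries a single imaginary frequency of 236i cm-1. Energies are given in electronic energy at ωB97M-V/def2-TZVP//B3LYP-D3(BJ)/def2-SVP in the gas phase, unless something else is named, and a barrier is counted from the complex of the two partners. For the climb to that saddle point, the calculation gives a 5.2 kcal/mol barrier in electronic energy above the complex of the two partners at ωB97M-V/def2-TZVP//B3LYP-D3(BJ)/def2-SVP in the gas phase. The blind forecast of 4.0 kcal/mol for the barrier in electronic energy above the complex of the two partners at ωB97M-V/def2-TZVP//B3LYP-D3(BJ)/def2-SVP in the gas phase was 1.2 kcal/mol too low, which counts as a hit. The whole step comes with a reaction energy of -62.7 kcal/mol in electronic energy between the minima at the two ends of the path at ωB97M-V/def2-TZVP//B3LYP-D3(BJ)/def2-SVP in the gas phase.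

A synthetic chemist then wants to see where the cost of reaching the saddle point sits. Getting partner A ready takes 4.0 kcal/mol of electronic energy to distort partner A into its transition-state shape at B3LYP-D3(BJ)/def2-SVP in the gas phase. Partner B needs 3.1 kcal/mol of electronic energy to distort partner B into its transition-state shape at B3LYP-D3(BJ)/def2-SVP in the gas phase. Once both are in shape, the calculation finds an electronic interaction energy of -14.2 kcal/mol between the two distorted partners at the transition state at B3LYP-D3(BJ)/def2-SVP in the gas phase. Turning to the frontier orbitals of the two partners, the gap from the HOMO of partner B to the LUMO of partner A at B3LYP-D3(BJ)/def2-SVP, 4.3 eV, is smaller than the gap from the HOMO of partner A to the LUMO of partner B at B3LYP-D3(BJ)/def2-SVP, 7.0 eV.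

Next come the two bonds under construction, one at each end of the dipole. The optimised structure has C9-C5 at 2.39 Å at the transition state. The forecast of 2.35 Å for C9-C5 was 0.04 Å too short, which counts as a hit. At the other end, the same structure shows O7-C4 at 2.37 Å. The forecast of 2.15 Å for O7-C4 was 0.22 Å too short. The finished ring has C9-C5 at 1.55 Å at the product end of the path and O7-C4 at 1.42 Å.

Lengths alone leave open how much bonding is really there, and how much charge has moved between the two molecules. By bond order is meant the Wiberg bond order in the IAO basis, by charge the IAO charge, at B3LYP-D3(BJ)/def2-SVP. On the charge between the partners, partner B has given up 0.07 e of charge at the transition state, and partner A has taken up 0.07 e of charge at the transition state. At the methylene end, the path opens with C4 with a charge of -0.31 e at the reactant end of the path and reaches C4 with a charge of -0.22 e at the transition state.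

Bond orders come last, for the new bonds and for the old ones alike. The new bonds stand with a C9-C5 bond order of 0.22 and an O7-C4 bond order of 0.21. The old bonds of the partners carry a C9-O2 bond order of 1.42 and a C5-C4 bond order of 1.66. The two forming bonds have made 21% of their change in bond order on average. On the position of the saddle point along the path, the blind forecast that the transition state would be early holds: the transition state is early.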